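Faced with `c1c2c(oc(n2)N2CCN(C)CC2)c(CC)c[c:2]1[Cl:6].c1c[n-:5]cc1>>[n:5]1(cccc1)-[c:2]1cc(CC)c2c(nc(N3CCN(C)CC3)o2)c1.[Cl-:6]`, the forecaster reasoned that the ring offered little activation for attack at C2. As drawn, the step is an attack by an anionic nucleophile on a halogen-bearing aromatic carbon. In the substrate, Cl6 sits on C2 of a six-membered ring fused to a five-membered ring, and the pyrrolide bears its formal negative charge on N5. C2-N5 forms and C2-Cl6 breaks. The product carries the pyrrole ring on C2 through N5, and chloride stands apart from it.

The forecaster reasoned that C2 stood para to the ring oxygen and meta to the ring nitrogen. It expected that oxygen to donate electrons into the positions that had to carry negative charge. The forecaster thought the fused heterocycle would spread charge only modestly. Negative charge building in the ring at the transition state should therefore be poorly stabilized. The pyrrolide was thought to be a soft nucleophile and, mistakenly, to have a poor donor in its nitrogen lone pair; the anion's in-plane lone pair lies outside the aromatic sextet and is a good donor. The forecaster argued that the attraction between the two partners would have to be partly given up for the attack. It expected the stability of chloride as an anion to help the barrier only partly. The forecaster concluded that these factors together would fix the height of the barrier.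

The forecaster reasoned that the poor ring activation would force C2 to engage both groups at once. It expected C2-Cl6 to be clearly stretched at the transition state. It expected C2-N5 to be longer than the final bond but firmly engaged, since chloride should leave only once the nitrogen had bound.

The origin of both energies and geometries is a neural network potential named OrbMol v2. Energies are gas-phase electronic energy, measured from the two partners' complex. For the height of the step, the computation yields a 34.0 kcal/mol barrier. The blind guess of 32.0 kcal/mol for the barrier proved 2.0 kcal/mol too low. The step as a whole shows a reaction energy that comes to -23.9 kcal/mol between the minima at either end, with the products together as one complex. The start is one located arrangement of the partners, in one conformer, which need not be the lowest.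

GFN2-xTB gave charges and Wiberg bond orders. How far have the two bonds changed at the transition state? The optimised structure has C2-N5 with a bond order of 0.42 at the saddle point and C2-Cl6 with a bond order of 0.88. Across the two partners, the pyrrolide has given up electron density at the transition state, and the substrate has taken up electron density at the saddle point.

Now the lengths. The new bond to nitrogen appears as C2-N5 at 1.42 Å at the end of the path. The calculated geometry has C2-N5 of length 1.94 Å at the saddle point. The forecast of 1.80 Å for C2-N5 ended up 0.14 Å too short. The bond to chlorine appears as C2-Cl6 at 1.75 Å at the start of the path. Next comes C2-Cl6 at 1.81 Å in the transition state. The forecast of 2.20 Å for C2-Cl6 proved 0.39 Å too long. The potential was fitted to ωB97M-V in def2-TZVPD. The energy of the saddle point was lowered by three tenths of a kcal/mol, to agree with DFT on similar steps.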